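A: Here is the problem. Take `C[C@H]1N[C@:5]1(C)[C:2]#[N:8]>>C[C@H]1N[C@:5]1(C)[N+:8]#[C-:2]` at B3LYP-D3(BJ)/def2-SVP, gas phase. What is the barrier, as electronic energy counted from the minimum at the reactant end of the path? And how long is each forming or breaking bond at the transition state?

B: Begin with the drawing. What is attached to C5?

A: C5 is a ring carbon of the aziridine; it carries a methyl group and the cyano group, bound through C2. In the product the same two-atom unit is bound through N8, and C2 is the terminal atom with a formal negative charge.

B: So which bonds change?

A: Two. C5-C2 breaks and C5-N8 forms. The triple bond between C2 and N8 is drawn on both sides.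

B: Then C5, C2 and N8 make a ring of three atoms at the saddle point. Does the unit swing over in a single event, and where on the path does the saddle point lie?

A: At this level the path runs in one stage, and the transition state is central.

B: How much bonding to C5 is left there?

A: The calculation gives C5-C2 with a Wiberg bond order (IAO basis) of 0.53 at the transition state and C5-N8 with a Wiberg bond order (IAO basis) of 0.41.

B: And the charge on C5?

A: The calculation gives C5 carrying an IAO charge of 0.08 e at the reactant end of the path and C5 carrying an IAO charge of 0.22 e at the transition state.

B: The answer, then?

A: To sum up, the barrier is 59.2 kcal/mol in electronic energy, counted from the reactant, at B3LYP-D3(BJ)/def2-SVP in the gas phase. At the saddle point C5-N8 is 1.85 Å and C5-C2 is 1.79 Å.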